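Take the groups around the reacting atoms, reading them straight off the drawing: `FC(F)[C:7]1=[C:4](Cl)[CH2:9][N:3]=[N:6][CH2:1]1>>FC(F)[C:7]([C:4](Cl)=[CH2:9])=[CH2:1].[N:3]#[N:6]`. The step drawn here, read from left to right, is a retro-Diels-Alder loss of dinitrogen from a 3,6-dihydropyridazine to a diene.

What do you see in the reactant? You see a six-membered ring of four carbons and two nitrogens, running C7, C4, C9, N3, N6, C1. C9 and C1 are methylene carbons, and each is bonded to a ring nitrogen: C9 to N3, C1 to N6. N3 and N6 are joined by a double bond, and neither nitrogen bears a substituent. The ring's carbon-carbon double bond lies between C7 and C4. C4 bears the chlorine atom and is the neighbour of C9. C7 bears the difluoromethyl group and is the neighbour of C1.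

Which bonds change? Two bonds break: C9-N3 and C1-N6. These are the two links between the nitrogens and the ring's carbons, and with both broken the ring is open. N6-N3 rises to a triple bond, and this pair of atoms leaves as dinitrogen. What happens among the four ring carbons? C9-C4 rises to a double bond, C7-C1 rises to a double bond, and C4-C7 drops to a single bond. Does anything change at the substituents? No: the bond to chlorine, the bond to the difluoromethyl group and all the bonds to hydrogen stay as drawn. What is new in the diene is its pair of double bonds: C9 and C1 are now methylene ends, joined through C4, which bears the chlorine, and C7, which bears the difluoromethyl group.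

Both barriers are electronic energies in the gas phase, counted from the reactant at its lowest located minimum, on geometries from B3LYP-D3(BJ)/def2-SVP. At M06-2X/def2-TZVP this step's barrier is 12.6 kcal/mol, at ωB97M-V/def2-TZVP 13.7 kcal/mol: a move by +1.1 kcal/mol. Among the 326 steps of its class computed alike the median move is +1.1 kcal/mol; between +0.9 kcal/mol and +1.5 kcal/mol lie eight of ten: this step lies inside that span. Add the class's median to a barrier at M06-2X/def2-TZVP: in eight of ten or more of these steps the sum lay within 0.4 kcal/mol of the barrier at ωB97M-V/def2-TZVP; on a next step of the class allow for as much. Tried on this step: 13.7 kcal/mol expected, 13.7 kcal/mol found at ωB97M-V/def2-TZVP: off by 0.0 kcal/mol, inside the allowance.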